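`CS/[C:4](=[CH:1]/C)[O:5][B:7](C)C.C[CH:9]=[O:2]`

A methylthio group sits on C4 of the enolate `CS/[C:4](=[CH:1]/C)[O:5][B:7](C)C`, a dimethylboryl group on its O5, and a methyl group on C1, drawn cis to O5 across the C1-C4 double bond. In `C[CH:9]=[O:2]` a methyl group sits on C9, the carbon of the O2-C9 double bond. The right side holds one molecule, `CS[C:4]([C@@H:1](C)[C@H:9](C)[O:2][B:7](C)C)=[O:5]`. The step drawn here, read from left to right, is an aldol addition of a boron enolate to an aldehyde over a ring of six in which boron passes from the enolate's oxygen to the aldehyde's. On the left, the enolate is the boron enolate of a methyl thioester, and the aldehyde is acetaldehyde. The molecule on the right is a methyl thioester in which C9 bears O2 and O2 bears the dimethylboryl group. Two bonds are new on the product side: C1-C9 forms between the enolate carbon and the aldehyde carbon, and B7-O2 forms between boron and the aldehyde oxygen. One bond is gone: O5-B7 breaks. In the drawing C1-C4 drops to a single bond, O2-C9 drops to a single bond, and C4-O5 rises to a double bond, the carbonyl of the thioester. C1 and C9 are stereocentres in the product, each drawn with a defined configuration. The six atoms C1, C4, O5, B7, O2 and C9 make up the ring of the transition state, which is a chair. For both reaction energies the reactant side's energy is taken off the product side's: a difference between the separate, relaxed molecules of the two sides; geometries, harmonic frequencies and energies are all computed at B3LYP-D3(BJ)/def2-SVP in the gas phase; the class is one in which two molecules become one. This step has an electronic reaction energy of -39.4 kcal/mol; with zero-point energy it stands at -34.8 kcal/mol: a correction of +4.6 kcal/mol. Zero-point energy is what vibrations hold even at absolute zero; one molecule made from two has more vibrations than the two had together. Over 22,029 computed steps of every class in which two molecules become one (up to 28 non-hydrogen atoms), +4.5 kcal/mol is the median correction, and from +3.4 kcal/mol to +5.6 kcal/mol lie four in five; for a step whose class is not counted, that gives: electronic reaction energy plus 4.5 kcal/mol, margin 1.1 kcal/mol. That margin comes from the classes counted, most of them cycloadditions, and holds less often outside them. For the 54 steps counted in this class alone the correction has a median of +4.2 kcal/mol and spans +3.5 kcal/mol to +4.8 kcal/mol in four cases of five; this step's own correction lies inside that range. On a further step of the class the estimate of the reaction energy with zero-point energy is its electronic reaction energy plus 4.2 kcal/mol, give or take 0.7 kcal/mol, as far as that range reaches from the median; both margins are on the correction between the two kinds of energy, neither on the level's own error. The coarser rule, worked on this step, gives -34.9 kcal/mol where the calculation has -34.8 kcal/mol: 0.1 kcal/mol apart, inside the coarser rule's margin of 1.1 kcal/mol. The class's rule yields -39.4 kcal/mol plus 4.2 kcal/mol, that is -35.2 kcal/mol, and leaves 0.4 kcal/mol to the computed -34.8 kcal/mol: inside the class's margin of 0.7 kcal/mol; the nearer estimate is the coarser one.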